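`CC(C)[C:4]1=[C:9](C)[CH2:7]N(C)[CH2:8]1>>CC(C)[c:4]1[c:9](C)[cH:7]n(C)[cH:8]1.[H][H]`

`CN1[CH2:8][C:4](OC(F)(F)F)=[C:9](C)[CH2:7]1>>Cn1[cH:8][c:4](OC(F)(F)F)[c:9](C)[cH:7]1.[H][H]`

The two reactions drawn here belong to one class: read from left to right, each is a loss of dihydrogen from a five-membered ring (a 1,4-elimination across the ring).

What stays the same in the isopropyl member and the trifluoromethoxy member is the ring and the bonds that change on it. Each reactant is a five-membered ring of four carbons and one nitrogen. The nitrogen carries a methyl group and is bonded to C7 and C8, two ring carbons that each bear two hydrogens, among them H7 on C7 and H8 on C8. Between these two carbons lie C4 and C9, joined by the ring's double bond, and C9 carries a methyl group. In both reactions the new bond is H8-H7, while C7-H7 and H8-C8 break. Within the ring, C4-C9 drops to a single bond, and C8-C4 and C9-C7 gain double-bond character. The one change lies on C4: the isopropyl member has an isopropyl group there, attached through a carbon, and the trifluoromethoxy member has a trifluoromethoxy group, attached through its oxygen. C4 is an end of neither a bond that forms nor one that breaks; it stands next to C8, which loses H8, and two bonds from C7, through C9. The products of each reaction are dihydrogen and a pyrrole that retains the methyl groups on nitrogen and on C9 and the varied group on C4.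

The level B3LYP-D3(BJ)/def2-SVP and the gas phase apply to every barrier here; each structure is optimised at B3LYP-D3(BJ)/def2-SVP, and the harmonic frequencies are computed on it at the same level; the two barriers have the same kind of zero: the reactant at its lowest located minimum; a gap is called only where it is larger than 1.0 kcal/mol; for the free energies every molecule counts as an ideal gas at 1 atm and 298.15 K.

The isopropyl member comes to a barrier of 46.3 kcal/mol in electronic energy, the trifluoromethoxy member to one of 47.6 kcal/mol; the isopropyl member's is the lower by 1.3 kcal/mol.

In free energy the barrier is 41.8 kcal/mol for the isopropyl member and 42.7 kcal/mol for the trifluoromethoxy member, a gap of 0.9 kcal/mol: too close to call.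

The change from electronic energy to free energy moves the isopropyl member's barrier by -4.5 kcal/mol and the trifluoromethoxy member's by -4.9 kcal/mol; the trifluoromethoxy member's barrier less the isopropyl member's makes a gap of +1.3 kcal/mol before the change and of +0.9 kcal/mol after, a move of 0.4 kcal/mol.

Among 213 counted pairs that 178 reactions of the class form, a gap moves by 0.3 kcal/mol in the median where a barrier moves by 4.1 kcal/mol (sizes alone), and by 0.6 kcal/mol or less in eight pairs of ten; of the 60 pairs whose gap is called in electronic energy, the order in free energy is the same in 41, the reverse in none and too close to call in 19; this pair is one of those counted.

For a further pair of this class, the estimate of the gap in free energy is the gap in electronic energy, to within 0.6 kcal/mol in eight cases of ten; the barriers themselves move at least twice as far: 4.1 kcal/mol in the median against 0.3 kcal/mol; none of these numbers says how accurate the harmonic treatment is.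

Worked on this pair: a move of 0.4 kcal/mol, within the allowance of 0.6 kcal/mol; the isopropyl member has the lower barrier in electronic energy; in free energy the two are too close to call.

How often such an estimate holds was counted on some computed cases of the class; for further cases it may hold less often.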